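`CCOC(=O)[CH2:3][C:1](=O)[N:6]=[N+:7]=[N-:5]`

Take this one with me, and keep your eye on the atoms. Look at the carbonyl carbon C1: it has three neighbours, an oxygen, the methylene carbon C3 and the azide nitrogen N6. The azide group is a chain of three nitrogens, N6, N7 and N5, drawn with a formal positive charge on N7 and a formal negative charge on N5. And what sits on C3? It carries two hydrogens and the ethyl ester group, whose carbonyl carbon is bonded straight to it. Here is the step as drawn: `CCOC(=O)[CH2:3][C:1](=O)[N:6]=[N+:7]=[N-:5]>>CCOC(=O)[CH2:3][N:6]=[C:1]=O.[N:7]#[N:5]`

What has to change? Count the heavy atoms on each side and you find them all again, but the one molecule on the left has become two, the isocyanate `CCOC(=O)[CH2:3][N:6]=[C:1]=O` and the nitrogen molecule `[N:7]#[N:5]`. Take the nitrogen end. N6-N7 breaks, N7-N5 rises to a triple bond, and N7 and N5 leave as a molecule of their own. Now the carbon side. In the product N6 stands between C3 and C1: C3-N6 forms, C3-C1 breaks, and C1-N6 rises to a double bond. Read that as a move: the methylene carbon, with its ester group, goes from C1 over to N6. C1 keeps its oxygen and ends as the central carbon of a nitrogen-carbon-oxygen chain with two double bonds. Does the ester group take part? As drawn, its bonds are the same on both sides, and the ethyl group is untouched as well. So you have one bond that forms, two that break and two more that change order, all in the same step. How high is the pass between the azide on one side and the two products on the other?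

No structure was relaxed in a solvent: each number there rests on single points at the gas-phase geometries and is set against the gas phase; energies are electronic, at B3LYP-D3(BJ)/def2-SVP, the barrier counted from the minimum at the reactant end of the path; 0.5 kcal/mol or less counts as about the same. For this step the calculation gives a barrier of 37.0 kcal/mol in the gas phase. In the conductor-like model acetonitrile lowers the barrier by 0.9 kcal/mol and toluene lowers it by 0.5 kcal/mol: the second counts as about the same as in the gas phase. In SMD acetonitrile lowers the barrier by 0.4 kcal/mol and toluene lowers it by 0.2 kcal/mol: both count as about the same as in the gas phase. The conductor-like model and SMD lie within 0.5 kcal/mol of each other in the barrier, for each solvent. Charges are IAO charges. The labelled atoms are the methylene carbon C3, the carbonyl carbon C1 and the three azide nitrogens N6, N7 and N5, and at them C3-N6 forms, C3-C1 breaks, N6-N7 breaks, C1-N6 rises to a double bond and N7-N5 rises to a triple bond. Signs aside, the labelled atoms bear 0.43 e less charge at the transition state than at the reactant end of the path. Take 100 steps computed alike whose labelled atoms bear over 0.10 e less charge, signs aside, at the transition state: acetonitrile in the conductor-like model lowers the barrier in 31 of them, leaves it about the same in 35 and raises it in 34; this step is among the 31 with the lower barrier; in SMD acetonitrile leaves this step's barrier about the same. For steps of this kind the more reliable ωB97M-V/def2-TZVP puts the gas-phase barrier about 8 kcal/mol lower than B3LYP-D3(BJ)/def2-SVP does, which would make it about 29 kcal/mol for this step.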